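The reactant `C=[C:3]1[CH:5]=[N:6][N:4]=[C:8]1N` is a ring of three carbon and two nitrogen atoms. C3 carries a methylene group outside the ring, joined to it by a double bond. C8 carries an amino group and is drawn with a double bond to N4. C5 bears one hydrogen atom and is drawn with a double bond to N6, and N6 and N4 are joined by a single bond. C3 is thus bonded to both C5 and C8, and each of these two carbon atoms has a ring nitrogen as its other neighbour.

In the product `C=[C:3]=[CH:5]/[N:6]=[N:4]/[C-:8]=[NH2+]` the ring is open. C8-C3 breaks, and no new bond is drawn between atoms that were apart. C3-C5 rises to a double bond, so C3 now stands in the middle of two cumulated double bonds, one to the methylene end and one to C5. C5-N6 drops to a single bond, N4-N6 rises to a double bond, N4-C8 drops to a single bond, and the bond from C8 to the amino nitrogen rises to a double bond. C8, once a ring atom with three neighbours, keeps only N4 and the amino nitrogen; it is drawn with a negative formal charge, and the nitrogen of the former amino group with a positive one. At the saddle point the reacting atoms form a ring of five atoms: C3, C5, N6, N4 and C8.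

The saddle point and the minima on both sides were optimised at B3LYP-D3(BJ)/def2-SVP; each other level is a single point on those structures. How high is the climb to a chain with separated formal charges, and by how much does the number move when the level changes? On conventions, what follows is electronic energy at B3LYP-D3(BJ)/def2-SVP in the gas phase wherever nothing else is named, with each barrier counted from the minimum at the reactant end of the path.

The shifts come before the barriers themselves. What does the dispersion term contribute? The calculation gives a plain reply: at B3LYP-D3(BJ)/def2-SVP, in electronic energy, the D3(BJ) dispersion term moves the barrier, counted from the minimum at the reactant end of the path, by 0.5 kcal/mol, which counts as about the same. What does a change of level and basis set together do? For one such change, in electronic energy in the gas phase, the change from B3LYP-D3(BJ)/def2-SVP to M06-2X/def2-TZVP//B3LYP-D3(BJ)/def2-SVP raises the barrier, counted from the minimum at the reactant end of the path, by 5.7 kcal/mol. For the other, in electronic energy in the gas phase, the change from B3LYP-D3(BJ)/def2-SVP to ωB97M-V/def2-TZVP//B3LYP-D3(BJ)/def2-SVP raises the barrier, counted from the minimum at the reactant end of the path, by 6.9 kcal/mol.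

The barriers then stand side by side, as the calculation gives them: keeping the structures of the saddle point and of the minima on both sides as B3LYP-D3(BJ)/def2-SVP gave them, the barrier in electronic energy above the minimum at the reactant end of the path in the gas phase is 60.8 kcal/mol at B3LYP-D3(BJ)/def2-SVP, 60.3 kcal/mol at B3LYP/def2-SVP, 66.5 kcal/mol at M06-2X/def2-TZVP and 67.8 kcal/mol at ωB97M-V/def2-TZVP.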